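The first thought on seeing `CCC(=O)[C:9]1=[C:2](C)[CH2:6][C:1](=[O:7])[CH2:5]1>>CCC(=O)[C:9]([C:2](C)=[CH2:6])=[CH2:5].[C-:1]#[O+:7]` goes to the ring carbon C1 with its oxygen O7. As drawn, from left to right, this step is a cheletropic loss of carbon monoxide from a cyclic ketone to a diene. The reactant is a five-membered ring of C1, C5, C9, C2 and C6. C1 carries the ketone oxygen, C5 and C6 flank it as ring methylene carbons, and C9 and C2 share the ring double bond. The propanoyl group stands on C9 and the methyl group on C2. As drawn, C6-C1 and C5-C1 break, C6-C2 and C9-C5 rise to double bonds, C1-O7 rises to a triple bond, and C2-C9 drops to a single bond, while C1 and O7 leave as carbon monoxide.

The forecaster reasoned that the cost of the step would come from two strong carbon-carbon single bonds that would have to stretch at once while the new alkenes would be only partly formed. The forecaster expected conjugation of the propanoyl carbonyl with the new C9-C5 double bond to lower the barrier somewhat, and the alkyl substitution of the diene should help too. The forecaster argued that the same conjugation should make the process asynchronous. C5-C1 should be the further along of the two bonds, since its breaking would build the alkene that conjugates with the acyl group. The forecaster judged that the methyl group on C2 would help the C6-C2 alkene less than the carbonyl would help its own, so the longer distance should fall to C5-C1. The forecaster pictured both bonds substantially broken and the carbon monoxide not yet free, so the transition state should be central.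

How high is the climb? Barriers are counted from the minimum at the reactant end of the path; unless something else is named they are given in electronic energy, in the gas phase, at ωB97M-V/def2-TZVP//B3LYP-D3(BJ)/def2-SVP. For this ring ketone the calculation gives a 57.1 kcal/mol barrier in electronic energy above the minimum at the reactant end of the path at ωB97M-V/def2-TZVP//B3LYP-D3(BJ)/def2-SVP in the gas phase. The blind forecast of 45.0 kcal/mol for the barrier in electronic energy above the minimum at the reactant end of the path at ωB97M-V/def2-TZVP//B3LYP-D3(BJ)/def2-SVP in the gas phase was 12.1 kcal/mol too low. The whole step, from the ring ketone to the diene and carbon monoxide, carries a reaction energy of 26.8 kcal/mol in electronic energy between the minima at the two ends of the path at ωB97M-V/def2-TZVP//B3LYP-D3(BJ)/def2-SVP in the gas phase.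

Next come the two ring bonds to C1. The optimised reactant has C6-C1 measuring 1.53 Å at the reactant end of the path and C5-C1 measuring 1.53 Å. At the saddle point the bond to the methyl side has C6-C1 measuring 2.23 Å at the transition state. The forecast of 2.00 Å for C6-C1 was 0.23 Å too short. The bond on the propanoyl side comes out with C5-C1 measuring 2.05 Å. The forecast of 2.25 Å for C5-C1 was 0.20 Å too long.

How the electrons are shared at that point is a matter of bond orders and charges, and charges are IAO charges and bond orders are Wiberg bond orders in the IAO basis, at B3LYP-D3(BJ)/def2-SVP. The leaving carbon starts with a charge of 0.39 e on C1 at the reactant end of the path and arrives at a charge of 0.21 e on C1 at the transition state. The methylene carbon C5 starts with a charge of -0.31 e on C5 at the reactant end of the path and arrives at a charge of -0.25 e on C5 at the transition state, and its partner C6 starts with a charge of -0.31 e on C6 at the reactant end of the path and arrives at a charge of -0.28 e on C6 at the transition state. In the carbon skeleton of the coming diene the saddle point has a bond order of 1.47 for C6-C2 and a bond order of 1.37 for C9-C5, with a bond order of 1.30 for C2-C9 at its centre. The leaving carbonyl unit has a bond order of 2.27 for C1-O7. The two ring bonds to C1 have a bond order of 0.34 for C6-C1 and a bond order of 0.44 for C5-C1.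

What remains is the look of the transition state. Along the path the bonds change in one stage. The calculation assigns the two breaking bonds a synchronicity of 0.91 at the transition state. C6-C1 has made 65% of its change in bond order at the transition state, and C5-C1 has made 55% of its change in bond order. The blind forecast that C5-C1 would be the further along and the longer of the two does not hold. The two breaking bonds have made 60% of their change in bond order on average. The blind forecast that the transition state would be central does not hold: this is a late transition state.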